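`N#CC[C:5](CC#N)=[S+:6][O-:3].FC(F)(F)OC[C:7]#[CH:1]`

Reading the drawing first: two cyanomethyl groups sit on C5, S6 next to it carries a formal positive charge, and O3 carries a formal negative one. On the other molecule C1 is the terminal alkyne carbon with its hydrogen, and C7 bears the methylene that leads to the trifluoromethoxy group. The step as drawn: `N#CC[C:5](CC#N)=[S+:6][O-:3].FC(F)(F)OC[C:7]#[CH:1]>>N#CC[C:5]1(CC#N)[S:6][O:3][C:7](COC(F)(F)F)=[CH:1]1`. Partner A is `N#CC[C:5](CC#N)=[S+:6][O-:3]`, which bears O3, C5 and S6, and partner B is `[CH:1]#[C:7]COC(F)(F)F`, which bears C1 and C7. The step drawn here, read from left to right, is a 1,3-dipolar cycloaddition of a sulfine (a thiocarbonyl oxide) to an alkyne.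

Two bonds form: C5-C1 and O3-C7. C5-S6 drops to a single bond. C1-C7 is a triple bond on the left and a double bond on the right. In the product a five-membered ring holds C5, S6, O3, C7 and C1. A note on terms: by bond order is meant the Wiberg bond order in the IAO basis, by charge the IAO charge, at B3LYP-D3(BJ)/def2-SVP.

The forecaster reasoned that alkynes were stiffer and less polarizable than alkenes, and it expected a barrier shaped by that. The forecaster reasoned that the dipole carbon C5 had the larger orbital coefficient and the better overlap with the terminal carbon C1. C5-C1 should be the more developed bond at the transition state, with O3-C7 expected to be longer in absolute terms. The forecaster argued that a carbon-oxygen single bond was much shorter at its final length than a carbon-carbon one, so O3-C7 should have the smaller fractional progress. The forecaster concluded that C5-C1 would be further along than O3-C7.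

Now the saddle point itself. The optimised structure has lengths of 2.17 Å for C5-C1 and 2.25 Å for O3-C7 at the transition state. The forecast of 2.25 Å for C5-C1 came out 0.08 Å too long, which counts as a hit. The forecast of 2.35 Å for O3-C7 came out 0.10 Å too long, which counts as a hit. For scale, the other end has C5-C1 at 1.51 Å at the product end of the path and O3-C7 at 1.36 Å.

How far has each new bond come? The calculation has a C5-C1 bond order of 0.36 at the transition state and an O3-C7 bond order of 0.25. C5-C1 has made 36% of its change in bond order, and O3-C7 has made 23% of its change in bond order. The blind forecast that C5-C1 would be further along than O3-C7 at the transition state has the numbers leaning in its favour: they put C5-C1 ahead, though not by enough on every measure for a firm call. Among the bonds already present, the saddle point shows a C5-S6 bond order of 1.29 at the transition state, a C1-C7 bond order of 2.48 and an S6-O3 bond order of 1.17. The two forming bonds have made 30% of their change in bond order on average, and the saddle point is early. The path has a single stage, and the saddle point carries a single imaginary frequency of 399i cm-1.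

Which partner gives electrons? Partner B has given up 0.06 e of charge at the transition state, and partner A has taken up 0.06 e of charge at the transition state. On the orbitals, the gap from the HOMO of partner A to the LUMO of partner B at B3LYP-D3(BJ)/def2-SVP, 7.8 eV, is larger than the gap from the HOMO of partner B to the LUMO of partner A at B3LYP-D3(BJ)/def2-SVP, 4.9 eV.

Now the energies: barriers are counted from the separated molecules; unless something else is named they are given in electronic energy, in the gas phase, at ωB97M-V/def2-TZVP//B3LYP-D3(BJ)/def2-SVP. The climb comes out as a barrier in electronic energy above the separated molecules at ωB97M-V/def2-TZVP//B3LYP-D3(BJ)/def2-SVP in the gas phase that comes to 18.2 kcal/mol. The blind forecast of 23.0 kcal/mol for the barrier in electronic energy above the separated molecules at ωB97M-V/def2-TZVP//B3LYP-D3(BJ)/def2-SVP in the gas phase came out 4.8 kcal/mol too high.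

What does it cost to bend each partner into shape? The electronic distortion energy of partner A at B3LYP-D3(BJ)/def2-SVP in the gas phase, 16.2 kcal/mol, is larger than that of partner B, 8.3 kcal/mol. Next comes an electronic interaction energy of -16.2 kcal/mol between the two distorted partners at the transition state at B3LYP-D3(BJ)/def2-SVP in the gas phase.

Where does the step end? The calculation closes it with a -57.0 kcal/mol reaction energy in electronic energy between the separate, relaxed molecules of the two sides at ωB97M-V/def2-TZVP//B3LYP-D3(BJ)/def2-SVP in the gas phase.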